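Notes to self on `C[C:3](N)=[O:5].NN=[CH2:2]>>C[C:3](N)([OH:5])/[CH:2]=N\N`. What sits around the reacting atoms? In `C[C:3](N)=[O:5]`, C3 is a carbonyl carbon doubly bonded to O5, and it carries a methyl group and an amino group. In `NN=[CH2:2]`, C2 is the methylene carbon, doubly bonded to a nitrogen that in turn bears an amino group. H2 is one of the hydrogens on C2. The product `C[C:3](N)([OH:5])/[CH:2]=N\N` is one molecule in which C3 has four single bonds.

Set the two sides next to each other. C3-C2 forms. O5-H2 forms. C2-H2 breaks. C3-O5 drops to a single bond. The four atoms C2, H2, O5 and C3 make a ring of four atoms at the transition state, and nothing else is drawn to help carry the hydrogen.

What would one expect from the structures alone? The forecaster reasoned that the terminal amino nitrogen pushes electron density through the imine nitrogen onto C2, so that C2 should act as a carbon nucleophile. It reasoned that this would favour carbon-carbon bonding at the carbonyl carbon ahead of the hydrogen shift. The forecaster pictured a C3-C2 contact close to a bond at the transition state, and it expected C2-H2 to be stretched only part of its breaking. The forecaster therefore expected C3-C2 to be further along than C2-H2. On the energy side, the forecaster thought that the amino group on C3 would weaken the carbonyl as an electrophile. It also judged the hydrogen transfer inside a four-membered ring to be geometrically poor, so that the climb should be that of an uncatalysed four-centred addition to a carbonyl.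

Now the picture at the saddle point. The calculation gives 2.61 Å for C3-C2 and 1.03 Å for O5-H2 and 1.90 Å for C2-H2 at the transition state. On the carbon-carbon distance: the forecast of 1.72 Å for C3-C2 was 0.89 Å too short. On the carbon-hydrogen distance: the forecast of 1.28 Å for C2-H2 was 0.62 Å too short.

How far has each bond come? A word on terms: by bond order is meant the Wiberg bond order in the IAO basis, by charge the IAO charge, at B3LYP-D3(BJ)/def2-SVP on the data set's geometries. On the carbon-carbon bond, C3-C2 has made 12% of its change in bond order at the transition state. For the two bonds to hydrogen, O5-H2 has made 71% of its change in bond order, and C2-H2 has made 81% of its change in bond order. On the new bonds of the ring: the bond order of O5-H2 at the transition state, 0.61, is larger than that of C3-C2, 0.11. On C3-C2 against C2-H2: the blind forecast that C3-C2 would be further along than C2-H2 at the transition state does not hold: C2-H2 is further along than C3-C2 at the transition state. The carbonyl bond shows a C3-O5 bond order of 1.12 at the transition state.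

Where does the charge sit in this picture? The calculation gives C2 with a charge of -0.48 e and C3 with a charge of 0.52 e. The hydrogen and its new neighbour come out as H2 with a charge of 0.34 e and O5 with a charge of -0.52 e. For the unevenness of the bond changes the calculation gives a synchronicity of 0.61 at the transition state. Averaged over the ring, on average the three forming and breaking bonds stand at 55% of their change in bond order at the transition state, and the saddle point is central.

Only now the energies. Convention for these notes: unless something else is named, an energy here is an electronic energy at B3LYP-D3/TZVP in the gas phase, and a barrier is counted from the separate reactants, each as the data set optimised it on its own. The RGD1 data set reports no path followed from this saddle point at a DFT level; it assigned the saddle point to this reaction with a trained classifier; the energies, at B3LYP-D3/TZVP, are the set's own, and the bond orders and charges are ours, at B3LYP-D3(BJ)/def2-SVP on the set's geometries. For the forward direction the calculation gives a barrier in electronic energy at B3LYP-D3/TZVP in the gas phase (above the separate reactants, each as the data set optimised it on its own) that comes to 72.9 kcal/mol. On the height of the climb: the blind forecast of 44.0 kcal/mol for the barrier in electronic energy at B3LYP-D3/TZVP in the gas phase (above the separate reactants, each as the data set optimised it on its own) was 28.9 kcal/mol too low. Comparing the two sides, the calculation gives a reaction energy in electronic energy at B3LYP-D3/TZVP in the gas phase (between the molecules of the two sides, each as the data set optimised it on its own) that comes to 4.5 kcal/mol. For the way back the calculation gives a reverse barrier of 68.5 kcal/mol in electronic energy at B3LYP-D3/TZVP in the gas phase (above the product as the data set optimised it on its own).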